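Start with what the drawing gives you. The starting material, `C[B:1](C)[C@@H:5]1[CH:2]=[CH:9][CH:8]=[C:6]1c1cccc(F)c1`, is a five-membered carbon ring with two double bonds. The dimethylboryl group sits on C5, the one ring carbon that has no double bond. C5 has two ring neighbours, and they are not alike. C2 carries only a hydrogen and is joined by a double bond to C9. C6 carries a fluorophenyl group and is joined by a double bond to C8. The boron has a neighbour on each side, so it has two places to go.

One path is the shift away from the group, over to C2: `C[B:1](C)[C@@H:5]1[CH:2]=[CH:9][CH:8]=[C:6]1c1cccc(F)c1>>C[B:1](C)[C@H:2]1[CH:5]=[C:6](c2cccc(F)c2)[CH:8]=[CH:9]1`. Here B1-C2 forms and B1-C5 breaks. Around the ring, C5-C6 rises to a double bond and C9-C8 rises to a double bond, while C2-C9 drops to a single bond and C8-C6 drops to a single bond. In that product the aryl group stays on a double-bonded carbon, C6.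

The other path is the shift onto the substituted carbon: `C[B:1](C)[C@H:5]1[CH:2]=[CH:9][CH:8]=[C:6]1c1cccc(F)c1>>C[B:1](C)[C@@:6]1(c2cccc(F)c2)[CH:5]=[CH:2][CH:9]=[CH:8]1`. This drawing shows the starting material as the mirror image of the one above, but either enantiomer can take either path. Here B1-C6 forms and B1-C5 breaks. C5-C2 rises to a double bond and C8-C9 rises to a double bond, while C6-C8 drops to a single bond and C9-C2 drops to a single bond. In that product C6 carries both the boron and the aryl group, and it has no double bond.

The forecaster reasoned from what each destination would do to the aryl group. A shift to C2 would leave the aryl group conjugated with the ring double bonds, and the product should resemble the reactant in energy. A shift to C6 would build a quaternary carbon and would take the aryl ring out of conjugation with the diene. The forecaster thought that this would cost stabilization, and that the boryl group would press against the aryl ring. It reasoned that the product of that path would lie higher and that the barrier should follow it upward. The forecaster expected that the shift away from the group would have the lower barrier, and it guessed a size for the gap as well.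

The level is ωB97M-V/def2-TZVP//B3LYP-D3(BJ)/def2-SVP in the gas phase and the energies are given in electronic energy, unless something else is named; a barrier is counted from the reactant at its lowest located minimum. On the two barriers: the blind forecast that the shift away from the group path would have the lower barrier holds: the barrier in electronic energy above the reactant at its lowest located minimum at ωB97M-V/def2-TZVP//B3LYP-D3(BJ)/def2-SVP in the gas phase on the shift away from the group path, 3.9 kcal/mol, is lower than that on the shift onto the substituted carbon path, 7.4 kcal/mol. The blind forecast of 3.5 kcal/mol for the gap by which the shift away from the group path would lie below the other, both barriers taken in electronic energy above the reactant at its lowest located minimum at ωB97M-V/def2-TZVP//B3LYP-D3(BJ)/def2-SVP in the gas phase, came out exactly right, which counts as a hit.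

Now follow each path to its transition state. Bond orders are Wiberg bond orders in the IAO basis, at B3LYP-D3(BJ)/def2-SVP. Look at the boron on its way across to C2: B1-C2 has made 61% of its change in bond order at the transition state of the shift away from the group path, and B1-C5 has made 52% of its change in bond order. On average the two forming and breaking bonds stand at 57% of their change in bond order, and the transition state of the shift away from the group path is central. For the move onto C6, B1-C6 has made 69% of its change in bond order at the transition state of the shift onto the substituted carbon path, and B1-C5 has made 61% of its change in bond order. On average the two forming and breaking bonds stand at 65% of their change in bond order, and the transition state of the shift onto the substituted carbon path is late.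

Put the two paths next to each other: the barrier in electronic energy above the reactant at its lowest located minimum at ωB97M-V/def2-TZVP//B3LYP-D3(BJ)/def2-SVP in the gas phase of the shift away from the group path lies 3.5 kcal/mol below that of the shift onto the substituted carbon path. The shift away from the group path is favoured over the shift onto the substituted carbon path, of the paths computed.

What sets the two transition states apart? On the breaking bond, the share of its change in bond order that B1-C5 has made at the transition state of the shift onto the substituted carbon path, 61%, is larger than that at the transition state of the shift away from the group path, 52%. The mean share of their change in bond order that the two forming and breaking bonds have made at the transition state of the shift away from the group path, 57%, is smaller than that at the transition state of the shift onto the substituted carbon path, 65%. As for how evenly the bonds change, the synchronicity at the transition state of the shift onto the substituted carbon path, 0.94, and that at the transition state of the shift away from the group path, 0.92, are about the same.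

Between starting material and product, the reaction energy in electronic energy between the separate, relaxed molecules of the two sides at ωB97M-V/def2-TZVP//B3LYP-D3(BJ)/def2-SVP in the gas phase on the shift onto the substituted carbon path, 5.8 kcal/mol, is higher than that on the shift away from the group path, 1.6 kcal/mol. Last, on the geometry's own level, the barrier in electronic energy above the reactant at its lowest located minimum at B3LYP-D3(BJ)/def2-SVP in the gas phase on the shift away from the group path, 5.0 kcal/mol, is lower than that on the shift onto the substituted carbon path, 9.7 kcal/mol.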